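For the step `[H]/[N:7]=[CH:2]\C.N[CH2:4][CH:9]=O>>C[CH:2]([NH:7][CH:9]=O)[CH2:4]N`, how far apart do the barriers from two kinds of calculation on one set of geometries lie, in which direction, where does this step stand among the steps of its class, and what allowance belongs to a next step of that class? In ethanimine, C2 carries a methyl group and a hydrogen and is double-bonded to N7, which carries one hydrogen. In aminoacetaldehyde, C4 is a methylene carbon carrying the amino group, and it is bonded to C9, the aldehyde carbon, which carries the oxygen and a hydrogen. The class of this step gathers steps that start from two molecules, drawn from a public data set and recomputed alike, in each of which, as here, a carbon-carbon bond forms, a carbon-nitrogen bond forms, a carbon-carbon bond breaks and a carbon-nitrogen double bond becomes a single bond. Of a structure only the changing bonds, and which of them have an atom in common, decide on membership; 10 non-hydrogen atoms is the largest member's size. C4-C9 breaks, parting the methylene carbon from the aldehyde carbon. The new bond C2-C4 forms at the carbon end of the double bond, and the new bond N7-C9 forms at its nitrogen end, while C2-N7 drops to a single bond. At the saddle point, C2, N7, C9 and C4 stand in a ring of four atoms. In the product, C2 bears the methyl group, a hydrogen, N7 and C4; N7 bears a hydrogen and C9; C4 bears the amino group and C2; and C9, the carbonyl carbon of a formamide, bears the oxygen, a hydrogen and N7. Both barriers are electronic energies in the gas phase, counted from the separated molecules, on geometries from B3LYP-D3(BJ)/def2-SVP. The barrier of this step: 58.6 kcal/mol at B3LYP-D3(BJ)/def2-SVP; 64.3 kcal/mol at ωB97M-V/def2-TZVP; the move, +5.7 kcal/mol. Eight of ten of the 44 steps of its class computed alike show a move between +3.4 kcal/mol and +7.5 kcal/mol, with a median of +5.5 kcal/mol: this step lies inside that span. For a next step computed alike expect the barrier at ωB97M-V/def2-TZVP within 2.1 kcal/mol of its barrier at B3LYP-D3(BJ)/def2-SVP plus the class's median: in the class itself that held for eight of ten or more of the steps. Left as it stands, this step's 58.6 kcal/mol at B3LYP-D3(BJ)/def2-SVP lies 5.7 kcal/mol from its barrier at ωB97M-V/def2-TZVP; once the median is added the distance is 0.2 kcal/mol (the sum: 64.1 kcal/mol): within the allowance. This step belongs to the 44 steps counted.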